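On seeing `C=C1[C@H:2]([O:3][C:9](C)=[O:5])[C@@H:1](O)CO[C@@H]1n1cc(c(nc1=O)O)C>>Cc1c(O)nc(n([C@H]2OC[C:1](O)=[CH:2]C2=C)c1)=O.[OH:5][C:9](C)=[O:3]`, the forecaster thought that the acetate group would take a hydrogen from its own neighbouring carbon. In kind, the step is a loss of acetic acid from an acetate. What can be read off the drawing before anything is computed? C2 bears the acetate through O3, and C1 bears H1 and a hydroxyl group. C1 and C2 are neighbours in a six-membered ring that holds one oxygen atom, and C2 is also bonded to the ring carbon that carries the exocyclic methylene group. As drawn, O5-H1 forms, while C2-O3 and C1-H1 break. O3-C9 turns into a double bond, C9-O5 drops to a single bond and C2-C1 rises to a double bond.

What has to be known next? Two things: how high the barrier stands, and how far each changing bond has come at the saddle point. The forecaster pictured a cyclic transition state in which O5 would reach across to H1. The forecaster reasoned that the gas phase would give separated charge no support. It argued that C2-O3 would stretch strongly at the transition state, and that C2 would take on cationic character. It reasoned that the allylic position of C2 should delocalise that charge and bring the barrier below that of a simple secondary acetate. The forecaster thought that induction from the hydroxyl group on C1 and from the ring oxygen would partly offset this gain. It expected entropy to give a small benefit, offset by the rotation that the acetate would lose in the cycle. On the lengths, the forecaster concluded that allylic stabilisation should favour a fairly advanced cleavage of C2-O3. It expected H1 to stand past the midpoint of its transfer towards O5.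

How high, then, is the barrier? The terms of the count come here: the scale is gas-phase free energy (298 K, 1 atm, Grimme's treatment of low modes), from the path's first minimum. Both geometries and energies were computed with a neural network potential, OrbMol v2. The potential was trained to match ωB97M-V with def2-TZVPD. Electronic energies were corrected by a small network taught on related steps at the potential's target DFT level. The calculation arrives at an activation barrier of 41.7 kcal/mol. The blind forecast of 40.0 kcal/mol for the barrier turned out 1.7 kcal/mol too low. And how do the two sides of the step compare? The step comes out with a reaction energy of -3.2 kcal/mol between the minima at either end, with the products still together as one complex. The barrier rests on one starting conformer.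

Now the bonds, which need a yardstick: GFN2-xTB supplied the Wiberg bond orders. What happens to the bond that H1 leaves? The reactant has C1-H1 of length 1.09 Å at the reactant end. The saddle point has C1-H1 of length 1.27 Å in the transition structure, with C1-H1 with a bond order of 0.50.

Where does H1 stand relative to O5? In the acetic acid the calculation finds O5-H1 at 0.98 Å in the path's last minimum. At the saddle point the optimised structure has O5-H1 measuring 1.39 Å at the transition state, and the guess of 1.22 Å for O5-H1 was 0.17 Å too short. Its bond order belongs beside it: the saddle point carries O5-H1 with a bond order of 0.32. H1 is thus still bound more to C1 than to O5, so the guess that it would stand past the midpoint did not hold.

What of the acetate's own carbon-oxygen bonds? There the transition state has C9-O5 with a bond order of 1.38 and O3-C9 with a bond order of 1.52. And the ring bond between the two carbons that lose their substituents? The same structure gives C2-C1 with a bond order of 1.30.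

That leaves the bond that the acetate must give up. The saddle point carries C2-O3 with a bond order of 0.21. In the reactant the computation yields C2-O3 at 1.44 Å at the path's reactant end. The saddle point has C2-O3 at 2.15 Å at the transition state, and the forecast of 2.12 Å for C2-O3 came out 0.03 Å too short. The thermal terms come from the uncorrected potential.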